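`C#C[C@H:3](CO)[C:1]#[N:6]`

A: Two bonds carry this step. C3-N6 forms and C3-C1 breaks, and the three atoms C1, C3 and N6 make up a ring of three at the transition state. The cyano group of `C#C[C@@H:3]([C:1]#[N:6])CO` turns round on C3 and ends bound through nitrogen in `[C-]#[N+][C@H](C#C)CO`.

B: And the partner in the pair?

A: It is `C#C[C@H:3](C)[C:1]#[N:6]`, which gives `[C-:1]#[N+:6][C@@H:3](C)C#C`. The one change sits in the group on C3: hydroxymethyl in one case, methyl in the other. The ethynyl group and the hydrogen on C3 stay as they are.

B: C3 takes part in both changing bonds, and the varied group is attached to it directly. What does the extra hydroxyl do to the height of the barrier? Does it shift how far either bond has come, or the charge on C3?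

A: The energies need a convention: unless something else is named, an energy here is an electronic energy at ωB97M-V/def2-TZVP on geometries from B3LYP-D3(BJ)/def2-SVP in the gas phase, and a barrier is counted from the minimum at the reactant end of the path. At this level of theory, the barrier of the hydroxymethyl member and that of the methyl member lie 0.5 kcal/mol apart, which counts as about the same.

B: Now the transition states. What do bond order and charge mean here?

A: In what comes next, the charges are IAO charges and the bond orders are of Wiberg's kind, in the IAO basis, at B3LYP-D3(BJ)/def2-SVP. The group stands on C3. C3-C1 is the bond I ask about at the start. For the hydroxymethyl member the calculation gives that C3-C1 has covered 57% of the way to its product bond order at the transition state of the hydroxymethyl member, and C3-N6 has covered 44% of the way to its product bond order.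

B: And with methyl?

A: There the calculation gives that C3-C1 has covered 57% of the way to its product bond order at the transition state of the methyl member, and C3-N6 has covered 43% of the way to its product bond order. Side by side, at this level, the two members are about the same in the share of its change in bond order that C3-N6 has made, the share of its change in bond order that C3-C1 has made, the charge on C1 and the charge on N6, all at the transition state.

B: That leaves C3 itself, the atom bearing the varied group.

A: On that atom the calculation finds that the charge on C3 at the transition state of the hydroxymethyl member, -0.02 e, is more negative than that at the transition state of the methyl member, 0.02 e.

B: Where on the path do the two saddle points lie?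

A: By the calculation, the transition state is central in both members.

B: And where does the step end in each case?

A: At this level of theory, the reaction energy in electronic energy between the minima at the two ends of the path at ωB97M-V/def2-TZVP//B3LYP-D3(BJ)/def2-SVP in the gas phase for the methyl member, 19.8 kcal/mol, and that for the hydroxymethyl member, 20.0 kcal/mol, are about the same.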